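How close can a forecast from the drawn structures alone come to the barrier and the transition state of this step?

Start with what the forecaster could see, and what it could not. It saw the two structures, the bonds that change, the level and the medium, and it saw no number from the calculation. Here is the step as it was drawn: `COC(OC)[C:6](=[O:5])[CH2:7][B:9](C)C>>COC(OC)[C:6]([O:5][B:9](C)C)=[CH2:7]`. The step drawn here, read from left to right, is a 1,3-shift of boron from carbon to oxygen in an alpha-boryl ketone.

Read the left side with care. B9 carries two methyl groups and is bonded to C7, and C7 is a methylene carbon joined to the carbonyl carbon C6. C6 also bears a dimethoxymethyl group, and O5 is the carbonyl oxygen. On the right side B9 is bonded to O5, and C7 is a methylene end joined to C6 by a double bond. The B9-O5 bond forms and the B9-C7 bond breaks, while C7-C6 rises to a double bond and C6-O5 drops to a single bond.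

Now the forecaster's reasoning. The forecaster reasoned that the boron bearing two methyl groups had an empty orbital. It reasoned that the carbonyl oxygen lone pair could coordinate to boron as the shift began. It thought this would make the step easy. The forecaster pictured boron bridging C7 and O5 at the transition state. The forecaster argued that a boron-oxygen bond was much stronger than a boron-carbon bond, and it expected a strong driving force. The forecaster inferred a figure for the barrier from these points. The forecaster expected B9-C7 to be stretched beyond its normal length at the transition state, and it expected B9-O5 to be still long relative to its final value. The forecaster judged the two bonds comparable in progress, and it concluded that the transition state would be central.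

Now to the calculation. The optimised saddle point has a single imaginary frequency of 406i cm-1, and the path has a single stage. The level is ωB97M-V/def2-TZVP//B3LYP-D3(BJ)/def2-SVP in the gas phase and the energies are given in free energy (harmonic, 1 M), unless something else is named; a barrier is counted from the minimum at the reactant end of the path. On the overall balance of the step, the calculation arrives at a -17.9 kcal/mol reaction energy in free energy (harmonic, 1 M) between the minima at the two ends of the path at ωB97M-V/def2-TZVP//B3LYP-D3(BJ)/def2-SVP in the gas phase.

The height of the step comes next. On the geometries optimised at B3LYP-D3(BJ)/def2-SVP, the saddle point's and those of the minima on both sides, the barrier in free energy (harmonic, 1 M) above the minimum at the reactant end of the path in the gas phase comes to 13.8 kcal/mol at B3LYP-D3(BJ)/def2-SVP, 14.4 kcal/mol at B3LYP/6-31G(d), 11.3 kcal/mol at M06-2X/6-31G(d), 14.0 kcal/mol at ωB97X-D/def2-TZVP and 12.1 kcal/mol at ωB97M-V/def2-TZVP. The blind forecast of 14.0 kcal/mol for the barrier in free energy (harmonic, 1 M) above the minimum at the reactant end of the path at ωB97M-V/def2-TZVP//B3LYP-D3(BJ)/def2-SVP in the gas phase was 1.9 kcal/mol too high, which counts as a hit.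

Geometry is the next question. The breaking bond shows B9-C7 measuring 1.59 Å at the reactant end of the path and B9-C7 measuring 1.88 Å at the transition state. On this distance, the forecast of 1.95 Å for B9-C7 was 0.07 Å too long, which counts as a hit. The bond being made shows B9-O5 measuring 1.37 Å at the product end of the path and B9-O5 measuring 1.58 Å at the transition state. The forecast of 1.85 Å for B9-O5 was 0.27 Å too long.

The look of the transition state remains. The bond orders are of Wiberg's kind, in the IAO basis and the charges are IAO charges, at B3LYP-D3(BJ)/def2-SVP. The saddle point carries a bond order of 0.70 for B9-O5 at the transition state and a bond order of 0.56 for B9-C7. Beside them stand a bond order of 1.33 for C7-C6 and a bond order of 1.37 for C6-O5. As for the motion at the saddle point, B9-O5 makes up 21% of the stretching of the two forming and breaking bonds in the imaginary mode, and B9-C7 makes up 79% of the stretching of the two forming and breaking bonds in the imaginary mode. Counted bond by bond, B9-O5 stands at 58% of its change in bond order at the transition state, and B9-C7 stands at 43% of its change in bond order. On average the two forming and breaking bonds stand at 50% of their change in bond order. The blind forecast that the transition state would be central holds: the saddle point is central.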